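The reaction as drawn is `CC(=O)[C:3]([CH:9]=[CH2:2])=[CH2:5].COC(=O)C[CH:8]=[O:1]>>COC(=O)C[C@@H:8]1[CH2:2][CH:9]=[C:3](C(C)=O)[CH2:5][O:1]1`. On the four-carbon chain of the first partner, C2 and C5 are the two methylene ends, and C9 and C3 are the inner carbons. The acetyl group stands on C3, directly beside the C5 end, while C9 carries only hydrogen. The second partner offers an aldehyde, with C8 and O1 as the atoms of its carbonyl group. A methylene group separates C8 from the ester group of the side chain. Reading across the arrow, C2-C8 and C5-O1 form, C8-O1 drops to a single bond, and C2-C9 and C3-C5 each drop to a single bond as C9-C3 rises to a double bond. The product is a six-membered ring that contains O1, with the acetyl group still on C3.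

The step drawn here, read from left to right, is a hetero-Diels-Alder reaction of a diene with a heterodienophile.

The forecaster reasoned that an uncatalysed aldehyde is a poor dienophile and that this diene is electron-poor. It thought the electronic match only moderate, so the barrier should lie somewhat above that of an all-carbon case with matched partners. Trading two pi bonds for two sigma bonds should make the step clearly exothermic. The strong new carbon-oxygen bond should add to that. The forecaster reasoned that the conjugation of the acetyl group persists in part in the product, so the exothermicity should stay modest beside an all-carbon case.

Here the level is ωB97M-V/def2-TZVP//B3LYP-D3(BJ)/def2-SVP in the gas phase, energies are told in electronic energy and a barrier is measured from the separated molecules, save where something else is named.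

The transition state is endo, with the reacting atoms in a ring of six atoms. For this saddle point the calculation finds a barrier that comes to 17.6 kcal/mol above the separated molecules, in electronic energy at ωB97M-V/def2-TZVP//B3LYP-D3(BJ)/def2-SVP in the gas phase. The blind forecast of 24.0 kcal/mol for the barrier in electronic energy above the separated molecules at ωB97M-V/def2-TZVP//B3LYP-D3(BJ)/def2-SVP in the gas phase lies 6.4 kcal/mol over the calculated value.

Zero-point energy is the next term to enter, and it brings a barrier that comes to 19.9 kcal/mol above the separated molecules, in electronic energy with zero-point energy at ωB97M-V/def2-TZVP//B3LYP-D3(BJ)/def2-SVP in the gas phase. Enthalpy then gives a barrier that comes to 18.9 kcal/mol above the separated molecules, in enthalpy at ωB97M-V/def2-TZVP//B3LYP-D3(BJ)/def2-SVP in the gas phase.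

The free energy of activation is the difference in free energy between the saddle point and the starting state, the quantity that enters a rate expression. The harmonic treatment yields a barrier that comes to 33.8 kcal/mol above the separated molecules, in free energy (harmonic, 1 atm) at ωB97M-V/def2-TZVP//B3LYP-D3(BJ)/def2-SVP in the gas phase. Treating the low modes after Grimme yields a barrier that comes to 34.5 kcal/mol above the separated molecules, in free energy (low modes after Grimme, 1 atm) at ωB97M-V/def2-TZVP//B3LYP-D3(BJ)/def2-SVP in the gas phase. Changing the standard state in these two treatments gives a barrier that comes to 31.9 kcal/mol above the separated molecules, in free energy (harmonic, 1 M) at ωB97M-V/def2-TZVP//B3LYP-D3(BJ)/def2-SVP in the gas phase and a barrier that comes to 32.6 kcal/mol above the separated molecules, in free energy (low modes after Grimme, 1 M) at ωB97M-V/def2-TZVP//B3LYP-D3(BJ)/def2-SVP in the gas phase.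

Up to this point the count has begun at the separated molecules. The minimum at the reactant end of the path is the complex of the two partners, and this second zero carries a barrier that comes to 26.5 kcal/mol above the complex of the two partners, in electronic energy at ωB97M-V/def2-TZVP//B3LYP-D3(BJ)/def2-SVP in the gas phase. The same zero carries a barrier that comes to 30.0 kcal/mol above the complex of the two partners, in free energy (harmonic, 1 atm) at ωB97M-V/def2-TZVP//B3LYP-D3(BJ)/def2-SVP in the gas phase. Counted from the complex of the two partners the barrier in electronic energy at B3LYP-D3(BJ)/def2-SVP in the gas phase is 11.1 kcal/mol higher than counted from the separated molecules. One caution: in a basis of this size each partner borrows the other's basis functions once the two are close, which lowers the complex and the transition state by a few kcal/mol against the separated molecules (basis-set superposition).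

The path ends with a reaction energy that comes to -22.4 kcal/mol between the minima at the two ends of the path, in electronic energy at ωB97M-V/def2-TZVP//B3LYP-D3(BJ)/def2-SVP in the gas phase. The geometry method has a reaction energy that comes to -20.1 kcal/mol between the minima at the two ends of the path, in electronic energy at B3LYP-D3(BJ)/def2-SVP in the gas phase. The step has a reaction energy that comes to -34.9 kcal/mol between the separate, relaxed molecules of the two sides, in electronic energy at ωB97M-V/def2-TZVP//B3LYP-D3(BJ)/def2-SVP in the gas phase. As to the overall energy change, the blind forecast of -18.0 kcal/mol for the reaction energy in electronic energy between the separate, relaxed molecules of the two sides at ωB97M-V/def2-TZVP//B3LYP-D3(BJ)/def2-SVP in the gas phase lies 16.9 kcal/mol over the calculated value.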